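Let us start from what is drawn. The open chain `C/[C:1](O)=[N:7]\[C:4](O)=[N:2]\N` carries a methyl group and a hydroxy group on C1, and C1 is double-bonded to N7. N7 is joined to C4, which bears its own hydroxy group and is double-bonded to N2, and N2 carries an amino group. In the step `C/[C:1](O)=[N:7]\[C:4](O)=[N:2]\N>>C[C:1]1(O)[N:2](N)[C:4](O)=[N:7]1` the C1-N2 bond forms, so a four-membered ring of two carbons and two nitrogens closes. The second chain, `C/[CH:1]=[N:7]\[C:4](O)=[N:2]\N`, has a hydrogen on C1 where the other has the hydroxy group, and it closes in the same way, `C/[CH:1]=[N:7]\[C:4](O)=[N:2]\N>>C[CH:1]1[N:2](N)[C:4](O)=[N:7]1`. The one change therefore sits directly on an atom that receives the new bond.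

What would one say from the structures alone? The forecaster reasoned that an oxygen lone pair on C1 would delocalize into the double bond to N7 and stabilize the open chain. It reasoned that this conjugation would be given up as C1 becomes tetrahedral. The forecaster thought that the inductive pull of oxygen would count for less than this donation. It also expected a C1 with four substituents to be the less comfortable ring atom. The forecaster expected the hydrogen member to have the lower barrier, by a margin of some kilocalories per mole.

A word on conventions before any energy: unless something else is named, an energy here is an electronic energy at ωB97M-V/def2-TZVP on geometries from B3LYP-D3(BJ)/def2-SVP in the gas phase, and a barrier is counted from the minimum at the reactant end of the path. On the ordering, the blind forecast that the hydrogen member would have the lower barrier does not hold: the barrier in electronic energy above the minimum at the reactant end of the path at ωB97M-V/def2-TZVP//B3LYP-D3(BJ)/def2-SVP in the gas phase for the hydroxy member, 29.3 kcal/mol, is lower than that for the hydrogen member, 34.5 kcal/mol. The blind forecast of 5.0 kcal/mol for the gap by which the hydrogen member would lie below the other, both barriers taken in electronic energy above the minimum at the reactant end of the path at ωB97M-V/def2-TZVP//B3LYP-D3(BJ)/def2-SVP in the gas phase, came out 10.2 kcal/mol too large. Going from one member to the other, the barrier in electronic energy above the minimum at the reactant end of the path at ωB97M-V/def2-TZVP//B3LYP-D3(BJ)/def2-SVP in the gas phase of the hydroxy member lies 5.2 kcal/mol below that of the hydrogen member.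

Now we look at the two transition states, where the reacting atoms form a ring of four atoms. For their place on the path, the transition state is central in both members. For what follows, bond orders are Wiberg bond orders in the IAO basis and charges are IAO charges, at B3LYP-D3(BJ)/def2-SVP. The changed group stands on C1, and we ask about that atom to begin with: the charge on C1 at the transition state of the hydrogen member, 0.13 e, is more negative than that at the transition state of the hydroxy member, 0.44 e. Its partner in the new bond is N2, and there the charge on N2 at the transition state of the hydrogen member, -0.25 e, is more positive than that at the transition state of the hydroxy member, -0.28 e. Where does each step end? In the calculation, the reaction energy in electronic energy between the minima at the two ends of the path at ωB97M-V/def2-TZVP//B3LYP-D3(BJ)/def2-SVP in the gas phase for the hydroxy member, 18.7 kcal/mol, is higher than that for the hydrogen member, 10.1 kcal/mol. We close with the geometry's own level, where we find a barrier for the hydroxy member of 32.2 kcal/mol in electronic energy above the minimum at the reactant end of the path at B3LYP-D3(BJ)/def2-SVP in the gas phase, and beside it a barrier for the hydrogen member of 36.2 kcal/mol in electronic energy above the minimum at the reactant end of the path at B3LYP-D3(BJ)/def2-SVP in the gas phase.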